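Notes to self on the cycloaddition of `C[C:1](C)=[N+:9]=[N-:7]` with `C/[CH:3]=[CH:2]/CO`, giving `C[C:1]1(C)[N:9]=[N:7][C@@H:2](CO)[C@@H:3]1C`.

Start with what sits where. In the diazo partner, C1 carries two methyl groups and is double-bonded to N9, which bears the formal positive charge. N9 is double-bonded in turn to the terminal N7, which bears the formal negative charge. In the alkene partner, C3 carries a methyl group and one hydrogen, C2 carries the hydroxymethyl group and one hydrogen, and the double bond is drawn trans. In the product the two formal charges are gone, and C1, N9, N7, C2 and C3 make up a five-membered ring with a nitrogen-nitrogen double bond.

The bond changes, read off the drawings: C1-C3 forms, joining the dimethyl carbon to the methyl-bearing alkene carbon. N7-C2 forms, joining the terminal nitrogen to the carbon with the hydroxymethyl group. C1-N9 drops to a single bond, and C3-C2 drops to a single bond as well.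

Questions to carry along. Does the ring close in one go, or is there a stop on the way? Where on the path does the transition state lie? How do the carbon-carbon and nitrogen-carbon contacts compare at the top? How high is the barrier?

Conventions, so I do not have to look them up again: unless something else is named, an energy here is an electronic energy at B3LYP-D3(BJ)/def2-SVP in the gas phase, and a barrier is counted from the complex of the two partners. Also, the bond orders are of Wiberg's kind, in the IAO basis and the charges are IAO charges.

On the shape of the path, the calculation finds that the path has a single stage.

Now walk along it from the reactant end, watching the two gaps between the partners, one at the dimethyl carbon and one at the terminal nitrogen. On the way up, at 24% of the stretch of the path in which the bonds change the electronic energy at B3LYP-D3(BJ)/def2-SVP in the gas phase is 15.6 kcal/mol above the complex of the two partners, with C1-C3 at 2.45 Å (bond order 0.17), N7-C2 at 2.43 Å (0.15).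

Next thing to look for is the top itself. In the computed path, the transition state lies at 38% of the stretch of the path in which the bonds change. As a verdict on that position, judged by how far the bond changes have come, the transition state is early. For the two new contacts there, C1-C3 and N7-C2 are about equally far along at the transition state.

The height of that top comes out as a 17.9 kcal/mol barrier in electronic energy above the complex of the two partners at B3LYP-D3(BJ)/def2-SVP in the gas phase. A single-point energy on the same geometries gives a 19.6 kcal/mol barrier in electronic energy above the complex of the two partners at ωB97M-V/def2-TZVP//B3LYP-D3(BJ)/def2-SVP in the gas phase.

For the midpoint of each new bond I note two markers. In the bond orders, C1-C3 reaches half of its change at 49% of the stretch of the path in which the bonds change. For the other contact, N7-C2 reaches half of its change at 54% of that stretch.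

Last, the product side, where the thing to check is how the two ring-closing distances and their bond orders stand, and where the energy sits against the starting complex: at 75% of the stretch of the path in which the bonds change the electronic energy at B3LYP-D3(BJ)/def2-SVP in the gas phase is 0.4 kcal/mol below the complex of the two partners, with C1-C3 at 1.86 Å (bond order 0.80), N7-C2 at 1.91 Å (0.71).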